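I start from the drawing: `C[Si](C)(C)C[C@@H:7]1[CH:1]=[CH:3][C:4]1=O>>C[Si](C)(C)C/[CH:7]=[CH:1]\[CH:3]=[C:4]=O`.

The forecaster thought that the four-membered ring would open. As drawn, from left to right, this step is an electrocyclic ring opening of a cyclobutenone to a vinylketene.

I read the drawing myself before going on. The ring in the reactant has four atoms, all carbon. Going round it, I meet C7, C1, C3 and C4. C4 carries the oxygen. C7 carries a hydrogen and the trimethylsilylmethyl group. C4-C7 breaks, and that is the one bond drawn as lost. C1-C7 rises to a double bond. C4-C3 rises to a double bond. C3-C1 drops to a single bond. C4 ends as the middle carbon of the ketene, joined to C3 and to the oxygen.

Now the barrier. The forecaster pictured the trimethylsilylmethyl group ending on the same side as the ketene chain. It reasoned that the group had to turn inward during the opening. It judged that inward turn to be the less comfortable choice. The forecaster expected the barrier to sit somewhat higher for that reason. It reasoned that the energy released on opening should keep the barrier from climbing much further.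

Then the geometry. The forecaster pictured the ring still partly closed at the transition state. It expected C4-C7 to be stretched and not yet broken. That distance should lie between a normal single bond and the open gap of the product. The other bonds should be part of the way through their reorganizing. The forecaster concluded that the transition state would be central.

Now I turn to the calculation. I fix my order: the saddle point, the ring bond, the bonds around it, the charges, the energies. Each gets settled before the next.

The saddle point carries a single imaginary frequency of 670i cm-1. The path runs in one stage.

I move on to the ring bond. The optimised structures have C4-C7 at 1.57 Å at the reactant end of the path and C4-C7 at 2.10 Å at the transition state. The forecast of 2.10 Å for C4-C7 came out exactly right, which counts as a hit.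

Distances alone leave me short, so I want bond orders. Charges are IAO charges and bond orders are Wiberg bond orders in the IAO basis, at B3LYP-D3(BJ)/def2-SVP. The ring bond that breaks stands at a C4-C7 bond order of 0.42 at the transition state. Around the ring I find a C4-C3 bond order of 1.34, a C1-C7 bond order of 1.33 and a C3-C1 bond order of 1.43. C4-C7 has made 57% of its change in bond order. On its place along the path, the blind forecast that the transition state would be central holds: the transition state is central.

I read each charge beside the same atom in the reactant. The carbon that bears the oxygen has 0.38 e on C4 at the reactant end of the path and 0.39 e on C4 at the transition state. The carbon that bears the trimethylsilylmethyl group has -0.14 e on C7 at the reactant end of the path and -0.20 e on C7 at the transition state.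

Now the energies. What follows is electronic energy at ωB97M-V/def2-TZVP on geometries from B3LYP-D3(BJ)/def2-SVP in the gas phase wherever nothing else is named, with each barrier counted from the reactant at its lowest located minimum. For the whole step I write down a reaction energy of -4.2 kcal/mol in electronic energy between the separate, relaxed molecules of the two sides at ωB97M-V/def2-TZVP//B3LYP-D3(BJ)/def2-SVP in the gas phase.

One check on the surroundings comes before I commit to a height. Going from the gas phase to the SMD (solvation model based on density) continuum model of acetonitrile at B3LYP-D3(BJ)/def2-SVP, in electronic energy, moves the barrier, counted from the reactant at its lowest located minimum, by 0.8 kcal/mol, which counts as about the same. I try the other solvent as well. Going from the gas phase to the SMD (solvation model based on density) continuum model of toluene at B3LYP-D3(BJ)/def2-SVP, in electronic energy, moves the barrier, counted from the reactant at its lowest located minimum, by 0.4 kcal/mol, which counts as about the same.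

Last, the height itself. With the saddle point and the minima on both sides kept as optimised at B3LYP-D3(BJ)/def2-SVP, the barrier in electronic energy above the reactant at its lowest located minimum in the gas phase comes to 30.5 kcal/mol at B3LYP-D3(BJ)/def2-SVP, 30.2 kcal/mol at B3LYP/6-31G(d), 30.8 kcal/mol at PBE0-D3(BJ)/def2-TZVP, 33.1 kcal/mol at ωB97X-D/def2-TZVP and 32.9 kcal/mol at ωB97M-V/def2-TZVP. The blind forecast of 31.0 kcal/mol for the barrier in electronic energy above the reactant at its lowest located minimum at ωB97M-V/def2-TZVP//B3LYP-D3(BJ)/def2-SVP in the gas phase came out 1.9 kcal/mol too low, which counts as a hit.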